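Start with the drawing, `CN(C)/[C:4](=[CH:8]\COC[CH:7]=[CH2:1])[CH:5]=[CH2:2]>>CN(C)[C:4]1=[CH:5][CH2:2][CH2:1][C@H:7]2COC[C@@H:8]21`, and ask what sits on each reacting atom. C4 carries a dimethylamino group, is double-bonded to C8 and holds the vinyl unit of C5 and C2. C8 carries one hydrogen and a methylene. That methylene leads through an oxygen and a second methylene to C7, and C7 is double-bonded to the terminal carbon C1. Two bonds must form, C8-C7 and C2-C1. C4-C5 rises to a double bond, while C8-C4 drops to a single bond, C5-C2 drops to a single bond and C7-C1 drops to a single bond. The product as drawn holds a five-membered ring with the oxygen in it, fused to a six-membered ring.

As drawn, from left to right, this step is an intramolecular Diels-Alder reaction.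

The saddle point in question has the trans ring fusion. What should it cost to get there? The forecaster reasoned that the dimethylamino group would enrich the diene in electrons. The forecaster argued that the gain would stay small with a dienophile lacking an acceptor. The forecaster thought the diene would have to fold from its extended form into the s-cis shape. The tether would also have to eclipse to reach the trans fusion. The forecaster expected these costs to push the barrier up. And where should the step end? The forecaster reasoned that turning two pi bonds into two sigma bonds would release much energy. The lost conjugation of the dienamine and the trans fusion should take some of that back.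

Before any energy can be quoted, the terms must be fixed: here the level is ωB97M-V/def2-TZVP//B3LYP-D3(BJ)/def2-SVP in the gas phase, energies are told in electronic energy and a barrier is measured from the reactant at its lowest located minimum, save where something else is named. How high, then, is the saddle point? The calculation gives a barrier of 23.8 kcal/mol in electronic energy above the reactant at its lowest located minimum at ωB97M-V/def2-TZVP//B3LYP-D3(BJ)/def2-SVP in the gas phase. The blind forecast of 27.0 kcal/mol for the barrier in electronic energy above the reactant at its lowest located minimum at ωB97M-V/def2-TZVP//B3LYP-D3(BJ)/def2-SVP in the gas phase proved 3.2 kcal/mol too high.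

From where else can the count start? The reactant end of the path is a minimum of its own. That minimum carries a barrier of 23.3 kcal/mol in electronic energy above the minimum at the reactant end of the path at ωB97M-V/def2-TZVP//B3LYP-D3(BJ)/def2-SVP in the gas phase.

What happens to the number when the method changes and the geometries stay? On that question, one set of structures, the saddle point and the minima on both sides as optimised at B3LYP-D3(BJ)/def2-SVP, gives a barrier in electronic energy above the reactant at its lowest located minimum in the gas phase of 19.7 kcal/mol at B3LYP-D3(BJ)/def2-SVP, 24.2 kcal/mol at B3LYP/6-31G(d), 19.4 kcal/mol at B3LYP-D3(BJ)/6-31G(d), 17.2 kcal/mol at PBE0-D3(BJ)/def2-SVP and 23.8 kcal/mol at ωB97M-V/def2-TZVP. Now each alternative against the level of the geometries, one at a time. Set against B3LYP-D3(BJ)/def2-SVP, B3LYP/6-31G(d)//B3LYP-D3(BJ)/def2-SVP raises the barrier, counted from the reactant at its lowest located minimum, by 4.5 kcal/mol; both barriers are in electronic energy in the gas phase. The next comparison runs in the opposite sense: set against B3LYP-D3(BJ)/def2-SVP, PBE0-D3(BJ)/def2-SVP//B3LYP-D3(BJ)/def2-SVP lowers the barrier, counted from the reactant at its lowest located minimum, by 2.5 kcal/mol; both barriers are in electronic energy in the gas phase. A third comparison remains: set against B3LYP-D3(BJ)/def2-SVP, B3LYP-D3(BJ)/6-31G(d)//B3LYP-D3(BJ)/def2-SVP moves the barrier, counted from the reactant at its lowest located minimum, by 0.3 kcal/mol: the two values count as about the same; both barriers are in electronic energy in the gas phase.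

The last question on the barrier is the surrounding medium. At B3LYP-D3(BJ)/def2-SVP, in electronic energy, a conductor-like polarizable continuum model of acetonitrile in place of the gas phase moves the barrier, counted from the reactant at its lowest located minimum, by 0.2 kcal/mol: the two values count as about the same; at B3LYP-D3(BJ)/def2-SVP, in electronic energy, the SMD (solvation model based on density) continuum model of acetonitrile in place of the gas phase moves the barrier, counted from the reactant at its lowest located minimum, by 0.6 kcal/mol: the two values count as about the same. The second solvent comes next. At B3LYP-D3(BJ)/def2-SVP, in electronic energy, a conductor-like polarizable continuum model of toluene in place of the gas phase moves the barrier, counted from the reactant at its lowest located minimum, by 0.1 kcal/mol: the two values count as about the same; at B3LYP-D3(BJ)/def2-SVP, in electronic energy, the SMD (solvation model based on density) continuum model of toluene in place of the gas phase moves the barrier, counted from the reactant at its lowest located minimum, by 0.4 kcal/mol: the two values count as about the same.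

Where does the step lead? The step ends at a reaction energy of -42.0 kcal/mol in electronic energy between the reactant and the product, each at its lowest located minimum at ωB97M-V/def2-TZVP//B3LYP-D3(BJ)/def2-SVP in the gas phase. The blind forecast of -32.0 kcal/mol for the reaction energy in electronic energy between the reactant and the product, each at its lowest located minimum at ωB97M-V/def2-TZVP//B3LYP-D3(BJ)/def2-SVP in the gas phase proved 10.0 kcal/mol too high. The path spans a reaction energy of -42.5 kcal/mol in electronic energy between the minima at the two ends of the path at ωB97M-V/def2-TZVP//B3LYP-D3(BJ)/def2-SVP in the gas phase. The same path carries a reaction energy of -39.5 kcal/mol in electronic energy between the minima at the two ends of the path at B3LYP-D3(BJ)/def2-SVP in the gas phase.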